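Notes to self, one group swapped. The reaction as drawn is `O=c1o[cH:6][cH:7][cH:9][c:1]1Cl.FC(F)[C:4]#[CH:2]>>O=C1O[C@H:6]2[CH:7]=[CH:9][C@:1]1(Cl)[C:4](C(F)F)=[CH:2]2`: the ring `O=c1o[cH:6][cH:7][cH:9][c:1]1Cl` meets the alkyne `[CH:2]#[C:4]C(F)F`, and the other member starts from `O=c1o[cH:6][cH:7][cH:9][c:1]1C(F)(F)F` with the same alkyne. The varied group stands on C1, chlorine in the chloro member and the trifluoromethyl group in the other. C1 is itself a reacting atom, bonded to the ring carbonyl carbon. C1-C4 forms, and C6-C2 forms in the same step. C4 carries the difluoromethyl group, C2 carries hydrogen, and C6 carries the ring oxygen. In the drawn product C1-C9 drops to a single bond, C7-C6 drops to a single bond, C2-C4 drops from a triple to a double bond, and C9-C7 rises to a double bond.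

The forecaster reasoned that both partners would be short of electrons and that the reaction would lean on whatever donation the diene could offer. It reasoned that the lone pairs of chlorine would push electron density into the ring. The forecaster expected the trifluoromethyl group to offer no such donation and to leave the ring poorer still. The forecaster expected that larger group to get in the way where C1 meets C4. The forecaster concluded that the chloro member would have the lower barrier, and it guessed a figure for the gap between the two.

Unless something else is named, an energy here is an electronic energy at ωB97M-V/def2-TZVP on geometries from B3LYP-D3(BJ)/def2-SVP in the gas phase, and a barrier is counted from the separated molecules. The blind forecast that the chloro member would have the lower barrier holds: the barrier in electronic energy above the separated molecules at ωB97M-V/def2-TZVP//B3LYP-D3(BJ)/def2-SVP in the gas phase for the chloro member, 20.9 kcal/mol, is lower than that for the trifluoromethyl member, 22.6 kcal/mol. On the size of the gap, the blind forecast of 2.0 kcal/mol for the gap by which the chloro member would lie below the other, both barriers taken in electronic energy above the separated molecules at ωB97M-V/def2-TZVP//B3LYP-D3(BJ)/def2-SVP in the gas phase, came out 0.3 kcal/mol too large, which counts as a hit. With the trifluoromethyl group on C1, the barrier in electronic energy above the separated molecules at ωB97M-V/def2-TZVP//B3LYP-D3(BJ)/def2-SVP in the gas phase of the trifluoromethyl member lies 1.7 kcal/mol above that of the chloro member.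

Now the two transition states. By bond order is meant the Wiberg bond order in the IAO basis, at B3LYP-D3(BJ)/def2-SVP. The transition state is early in both members. The varied group sits on C1. The bonds to ask about are C1-C4 and then C6-C2. The two members are about the same in the mean share of their change in bond order that the two forming bonds have made, the share of its change in bond order that C1-C4 has made, the share of its change in bond order that C6-C2 has made and the synchronicity, all at the transition state.

The step ends at `O=C1O[C@H]2C=C[C@]1(Cl)C(C(F)F)=C2` for the chloro member and at `O=C1O[C@H]2C=C[C@]1(C(F)(F)F)C(C(F)F)=C2` for the trifluoromethyl member. Between the two sides of each reaction, the reaction energy in electronic energy between the separate, relaxed molecules of the two sides at ωB97M-V/def2-TZVP//B3LYP-D3(BJ)/def2-SVP in the gas phase for the chloro member, -41.8 kcal/mol, and that for the trifluoromethyl member, -41.3 kcal/mol, are about the same. One more look at the pair of barriers: the barrier in electronic energy above the separated molecules at B3LYP-D3(BJ)/def2-SVP in the gas phase for the chloro member, 16.1 kcal/mol, is lower than that for the trifluoromethyl member, 17.3 kcal/mol.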